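Note to self, groups at the reacting atoms as drawn in `N[CH:7](/[CH:1]=[CH:9]\[NH2:2])[CH2:4]O>>[H]/[N:2]=[CH:9]/[CH:1]=[CH:7]\N.O[CH3:4]`: C7 carries an amino group, C4 is a methylene carrying a hydroxyl group, and N2 is the nitrogen of a second amino group, bonded to C9 and holding H2. This step is classed by the bonds that change in it: a carbon-hydrogen bond forms, a carbon-carbon bond breaks, a hydrogen-nitrogen bond breaks, a carbon-carbon single bond becomes a double bond, a carbon-nitrogen single bond becomes a double bond and a carbon-carbon double bond becomes a single bond; the other members are steps that start from one molecule, taken from a public data set and computed anew, that share this pattern. The class takes in which changing bonds share an atom and leaves out all else in a structure; in size the members go up to 9 non-hydrogen atoms. The reactant `[NH2:2]/[CH:9]=[CH:1]\[CH:7](N)[CH2:4]O` is one open chain: N2 on C9, a double bond between C9 and C1, then C7, which is joined to C4. That makes it an enamine at the N2 end and an amino alcohol at the C4 end. H2 passes from N2 to C4: N2-H2 breaks and C4-H2 forms. C4-C7 breaks, and that takes the carbon with the hydroxyl group off the chain. Along the chain, C9-N2 rises to a double bond, C9-C1 drops to a single bond and C1-C7 rises to a double bond. At the saddle point the reacting atoms C4, H2, N2, C9, C1 and C7 form a ring of six atoms. Two molecules come out: `[CH3:4]O`, methanol, where C4 now bears the former H2, and `[H]/[N:2]=[CH:9]/[CH:1]=[CH:7]\N`, where N2 is an imine nitrogen with one hydrogen and C7 is an alkene carbon bearing the amino group. Electronic energies in the gas phase, barriers from the minimum at the reactant end of the path; both levels on geometries from B3LYP-D3(BJ)/def2-SVP. 70.8 kcal/mol at M06-2X/def2-TZVP, 72.8 kcal/mol at ωB97M-V/def2-TZVP: this step's barrier moves by +2.0 kcal/mol between the two. Of its class 30 steps are computed alike: for them that move has a median of +0.4 kcal/mol, and eight of ten lie between -0.7 kcal/mol and +1.2 kcal/mol: this step lies over the upper end of that span. The class's median move is small, +0.4 kcal/mol, so it is the allowance that counts; for a next step of this class computed alike, add the class's median to its barrier at M06-2X/def2-TZVP and allow 1.1 kcal/mol either way for the barrier at ωB97M-V/def2-TZVP: in the class itself that held for eight of ten or more of the steps. Left as it stands, this step's 70.8 kcal/mol at M06-2X/def2-TZVP lies 2.0 kcal/mol from its barrier at ωB97M-V/def2-TZVP; once the median is added the distance is 1.6 kcal/mol (the sum: 71.2 kcal/mol): outside the allowance. This step belongs to the 30 steps counted.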